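`N#CC/[CH:6]=[CH:1]/[CH2:5][B:2](Cl)Cl>>N#CC[C@H:6]([CH:1]=[CH2:5])[B:2](Cl)Cl`

`Fc1ccc(/[CH:6]=[CH:1]/[CH2:5][B:2](Cl)Cl)cc1>>Fc1ccc([C@@H:6]([CH:1]=[CH2:5])[B:2](Cl)Cl)cc1`

As drawn, from left to right, either reaction is a 1,3-borotropic shift of an allylboron compound.

The two structures differ in a single group, the substituent on C6: a cyanomethyl group in the cyanomethyl member and a 4-fluorophenyl group in the 4-fluorophenyl member. The cyanomethyl group is joined to C6 through its methylene carbon, and the 4-fluorophenyl group through the ring carbon opposite the fluorine atom. Each reactant contains the three-carbon allyl chain C5, C1 and C6, with a double bond between C1 and C6. C5 is a methylene carbon bonded to B2, a boron atom that also carries two chlorine atoms. C1 bears one hydrogen, and C6 bears one hydrogen and the varied group. In both reactions the boron atom passes from one end of the chain to the other: B2-C5 breaks and B2-C6 forms. Within the chain, C1-C6 drops to a single bond and C5-C1 rises to a double bond. The varied group thus stands directly on C6, an atom that gains a bond to boron. In each product, C6 is a stereocentre bearing B2, one hydrogen, the varied group and a vinyl group made up of C1 and the terminal methylene carbon C5.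

Both levels use one set of geometries, optimised at B3LYP-D3(BJ)/def2-SVP; two barriers that lie 1.0 kcal/mol or less apart count as too close to call; every barrier below is an electronic energy in the gas phase; for either member a barrier is the height above the reactant at its lowest located minimum.

The barriers at B3LYP/def2-SVP are 27.1 kcal/mol for the cyanomethyl member and 28.6 kcal/mol for the 4-fluorophenyl member: the two lie 1.5 kcal/mol apart, and the cyanomethyl member has the lower barrier.

At B3LYP-D3(BJ)/def2-SVP, the cyanomethyl member has a barrier of 24.7 kcal/mol and the 4-fluorophenyl member one of 26.1 kcal/mol; the cyanomethyl member's is the lower by 1.4 kcal/mol.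

From B3LYP/def2-SVP to B3LYP-D3(BJ)/def2-SVP the cyanomethyl member's barrier moves by -2.4 kcal/mol and the 4-fluorophenyl member's by -2.5 kcal/mol; the gap, the 4-fluorophenyl member's barrier less the cyanomethyl member's, goes from +1.5 kcal/mol to +1.4 kcal/mol: a move of 0.1 kcal/mol.

For the 130 pairs counted in this class, which 95 reactions make up, 2.5 kcal/mol is the median size of a barrier's move and 0.6 kcal/mol that of a gap's; eight of ten gaps move by 1.1 kcal/mol or less; among the 90 pairs with a called gap at B3LYP/def2-SVP the order is the same at B3LYP-D3(BJ)/def2-SVP for 83, the other way round for none and too close to call for 7; this pair is one of those counted.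

Turning to a further pair of the class, the estimate of the gap at B3LYP-D3(BJ)/def2-SVP is the gap at B3LYP/def2-SVP, to within 1.1 kcal/mol in eight cases of ten; a barrier by itself moves by 2.5 kcal/mol in the median, at least twice as far as a gap (0.6 kcal/mol); these numbers are on the change of level alone, not on how true either level is.

This pair's own move of the gap, 0.1 kcal/mol, lies within the 1.1 kcal/mol that covers eight cases of ten; the order of the two holds, with the cyanomethyl member the lower at B3LYP/def2-SVP as at B3LYP-D3(BJ)/def2-SVP.

How often such an estimate holds was counted on some computed cases of the class; for further cases it may hold less often.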